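`CN(C)C(=O)[CH:8]=[N+:6]=[N-:4].COC[C:9]#[CH:2]>>COC[C:9]1=[CH:2][C@H:8](C(=O)N(C)C)[N:6]=[N:4]1`

`c1ccc([CH:8]=[N+:6]=[N-:4])cc1.COC[C:9]#[CH:2]>>COC[C:9]1=[CH:2][C@H:8](c2ccccc2)[N:6]=[N:4]1`

Taken from left to right as drawn, each of the two reactions is a 1,3-dipolar cycloaddition of a diazo compound to an alkyne.

The dimethylcarbamoyl member and the phenyl member use the same alkyne, with a hydrogen on C2 and a methoxymethyl group on C9. Each also has a diazo carbon, C8, that carries one hydrogen and is bonded through N6 to the end nitrogen N4. On the left-hand side of each reaction stand two separate molecules: the alkyne and the diazo compound, which has a positive formal charge on N6 and a negative one on N4. On the right-hand side stands one molecule, a five-membered ring of C8, N6, N4, C9 and C2, with no formal charges. The right-hand side has two bonds that the left-hand side lacks: C8-C2 is a new bond, and N4-C9 is a new bond. Nothing comes apart, though C2-C9 drops to a double bond and C8-N6 drops to a single bond. The one group that is changed sits on C8: a dimethylcarbamoyl group, attached through its carbonyl carbon, in the dimethylcarbamoyl member, and a phenyl ring in the phenyl member. On the left-hand side it stands directly on the diazo carbon, and on the right-hand side directly on the ring carbon between N6 and C2, so in both places it is on an atom whose bonds change.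

Reaction energies are ranked with their signs, the more negative being the lower, and not ranked at 1.0 kcal/mol or less apart; reactants and products keep the structures optimised at B3LYP-D3(BJ)/def2-SVP, at whichever level their energy is computed; the four reaction energies are electronic energies, computed for the gas phase; for both members the reaction energy is taken between the separate, relaxed molecules of the two sides, right-hand side less left-hand side. Taken at B3LYP-D3(BJ)/def2-SVP, the reaction energy is -51.4 kcal/mol in the dimethylcarbamoyl member's case and -50.5 kcal/mol in the phenyl member's; with a difference of 0.9 kcal/mol no lower member is named. The dimethylcarbamoyl member has a reaction energy of -44.6 kcal/mol at B3LYP-D3(BJ)/def2-TZVP, the phenyl member one of -45.9 kcal/mol; the difference comes to 1.3 kcal/mol, and the lower value belongs to the phenyl member. The difference, the phenyl member's reaction energy less the dimethylcarbamoyl member's, is itself a reaction energy: that of a formal exchange, the phenyl member's reaction run forwards and the dimethylcarbamoyl member's run backwards. As the level changes, the dimethylcarbamoyl member's reaction energy shifts by +6.8 kcal/mol, the phenyl member's by +4.6 kcal/mol; with its sign, the difference is +0.9 kcal/mol before and -1.3 kcal/mol after the change, 2.2 kcal/mol apart. For this class the count runs over 566 pairs, which draw on 491 reactions: a reaction energy shifts by 5.3 kcal/mol in the median, a difference by 0.6 kcal/mol (sizes only); eight in ten differences change by 1.2 kcal/mol at most; a lower member can be named at B3LYP-D3(BJ)/def2-SVP in 448 pairs: at B3LYP-D3(BJ)/def2-TZVP the same member is lower in 390, the other in 3, and the call is too close in 55; this pair is one of the pairs counted for the class. If a pair is a new one of this class, carry the difference at B3LYP-D3(BJ)/def2-SVP over unchanged; eight times out of ten the difference at B3LYP-D3(BJ)/def2-TZVP lies within 1.2 kcal/mol of that; of the 448 ranked pairs the ranking survives in 390; one reaction energy alone shifts by 5.3 kcal/mol in the median, at least double the 0.6 kcal/mol of a difference; whether either level is right in itself, these counts do not say. Carried over unchanged, this pair's difference would be off by 2.2 kcal/mol, outside the 1.2 kcal/mol allowed; at B3LYP-D3(BJ)/def2-SVP no lower member can be named, while at B3LYP-D3(BJ)/def2-TZVP the phenyl member lies lower.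

How often such an estimate holds was counted on some computed cases of the class; for further cases it may hold less often.

The reaction energies are better taken from ωB97M-V/def2-TZVP, which on the same geometries gives -51.9 kcal/mol for the dimethylcarbamoyl member and -54.5 kcal/mol for the phenyl member.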